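The forecaster thought at once of the dimethylamino group on seeing the structures. I write the step down: `C1CC1[C:5]#[N+:2][O-:3].CN(C)[C:9]#[C:4]C>>CN(C)[c:9]1[c:5](C2CC2)[n:2][o:3][c:4]1C`. The step drawn here, read from left to right, is a 1,3-dipolar cycloaddition of a nitrile oxide to an alkyne. Partner A is `[O-:3][N+:2]#[C:5]C1CC1`, which bears N2, O3 and C5, and partner B is `C[C:4]#[C:9]N(C)C`, which bears C4 and C9.

I read the drawing before anything else. C5 carries the cyclopropyl group. N2 sits between C5 and O3. N2 bears a formal positive charge and O3 a formal negative one. C9 carries the dimethylamino group and C4 carries a methyl group. Two bonds form, C5-C9 and O3-C4. The ring of the product holds five atoms.

Now the forecaster's line of thought. The forecaster reasoned that the amino group should push electron density onto C4. It reasoned that C4 would be the nucleophilic end of partner B. C9 should carry partial positive character. On partner A it expected C5 to be the electrophilic end and O3 the electron-rich end. The drawn bonds would then pair C4 with O3 and C9 with C5. The forecaster judged that orientation electronically mismatched. The main donation from C4 would fall on O3 and would miss the better acceptor C5. The barrier should be noticeably higher than in the other orientation. The strong donor should still keep it in check.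

The forecaster expected a clearly uneven transition state. O3-C4 should be well advanced. C5-C9 should trail, since both of its atoms were thought to be electron-poor. Carbon-oxygen contacts should be intrinsically shorter. The forecaster concluded that O3-C4 would be the short contact and C5-C9 the long one. The ring should be far from closed at that point. The step should also release a great deal of energy. The forecaster inferred that the transition state should lie on the early side.

Now I turn to the calculation, one question at a time. The setting, unless another is named: electronic energy, ωB97M-V/def2-TZVP//B3LYP-D3(BJ)/def2-SVP, the gas phase, with a barrier measured from the complex of the two partners.

How high is the climb? The calculation gives a barrier that comes to 26.1 kcal/mol above the complex of the two partners, in electronic energy at ωB97M-V/def2-TZVP//B3LYP-D3(BJ)/def2-SVP in the gas phase. The blind forecast of 15.0 kcal/mol for the barrier in electronic energy above the complex of the two partners at ωB97M-V/def2-TZVP//B3LYP-D3(BJ)/def2-SVP in the gas phase was 11.1 kcal/mol too low.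

Where does the path end? For the whole step I write down a reaction energy that comes to -79.8 kcal/mol between the minima at the two ends of the path, in electronic energy at ωB97M-V/def2-TZVP//B3LYP-D3(BJ)/def2-SVP in the gas phase. As for its course, along the path the bonds change in one stage.

I go to the geometry of the saddle point. The optimised structure has C5-C9 measuring 2.32 Å at the transition state. The forecast of 2.40 Å for C5-C9 was 0.08 Å too long, which counts as a hit.

The other forming bond is my next stop. Here I find O3-C4 measuring 2.24 Å. The forecast of 2.05 Å for O3-C4 was 0.19 Å too short.

I compare with the closed ring, which has C5-C9 measuring 1.44 Å at the product end of the path and O3-C4 measuring 1.34 Å.

Lengths are done. I move on to electrons. The bond orders are of Wiberg's kind, in the IAO basis and the charges are IAO charges, at B3LYP-D3(BJ)/def2-SVP. The bond order of C5-C9 at the transition state, 0.25, and that of O3-C4, 0.22, are about the same. Inside the two partners I read an N2-O3 bond order of 1.40 at the transition state, a C5-N2 bond order of 2.08 and a C9-C4 bond order of 2.43. Charge moves between the partners too: partner A has taken up 0.06 e of charge at the transition state, and partner B has given up 0.06 e of charge at the transition state.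

How far has the ring come at the saddle point? C5-C9 has made 21% of its change in bond order at the transition state, and O3-C4 has made 19% of its change in bond order. The transition state is more even than the forecaster expected. The two forming bonds have made 20% of their change in bond order on average.

One item remains, the position on the path. The blind forecast that the transition state would be early holds: this is an early transition state.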